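At the reactant end of the path lie two separate molecules, the alcohol `C[C@@H:3](c1ccoc1)[OH:1]` and the imine `C[N:7]=[CH2:6]`. In the alcohol, C3 carries a methyl group, a five-membered ring with one oxygen in it, the hydroxyl oxygen O1 and the hydrogen H3, and O1 in turn carries H1. In the imine, N7 carries a methyl group and is joined by a double bond to the methylene carbon C6.

The step as drawn is `C[C@@H:3](c1ccoc1)[OH:1].C[N:7]=[CH2:6]>>C[C:3](c1ccoc1)=[O:1].C[NH:7][CH3:6]`. The step drawn here, read from left to right, is an uncatalysed transfer of two hydrogens from an alcohol to an imine.

Reading the two sides against each other, two bonds form, H3-C6 and H1-N7, and two break, H3-C3 and O1-H1. H3 travels from C3 to C6, and H1 travels from O1 to N7. On the right, C3 and O1 are joined by a double bond: C3-O1 rises to a double bond. C6-N7 drops to a single bond, C6 is now a methyl group, and N7 carries the former H1 and two methyl groups. The ring and the methyl group on C3 appear in neither list of changing bonds.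

Two conventions apply to everything below. What follows is electronic energy at B3LYP-D3(BJ)/def2-SVP in the gas phase, with each barrier counted from the complex of the two partners, wherever nothing else is named. Also, the bond orders are of Wiberg's kind, in the IAO basis.

Where do H3 and H1 stand relative to C6 and N7 near the start of the stretch in which the bonds change? In the calculation, the point at 5% of the stretch of the path in which the bonds change has an electronic energy at B3LYP-D3(BJ)/def2-SVP in the gas phase of 15.1 kcal/mol above the complex of the two partners, with 1.81 Å for H3-C6 (bond order 0.07), 1.65 Å for H1-N7 (0.14), 1.11 Å for H3-C3 (0.84), 0.99 Å for O1-H1 (0.73).

Along the path the bonds change in one stage. Where on that stretch does the transition state lie? Computed along the path, the transition state comes at 46% of the stretch of the path in which the bonds change.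

How high is this saddle point? The climb comes out as a 28.8 kcal/mol barrier above the complex of the two partners, in electronic energy at B3LYP-D3(BJ)/def2-SVP in the gas phase. Beside it stands a 36.3 kcal/mol barrier above the complex of the two partners, in electronic energy at ωB97M-V/def2-TZVP//B3LYP-D3(BJ)/def2-SVP in the gas phase.

Judged by the bond orders, is this transition state early, central or late? Early or late is judged here by the bond orders: on average the four forming and breaking bonds have come 47% of their way at the transition state (early under 40%, late over 60%), which makes it central; the place on the way, in per cent of the stretch, is a second measure.

How do the two breaking bonds, H3-C3 and O1-H1, stand on the product side of the saddle point? Along the computed path, the point at 77% of the stretch of the path in which the bonds change has an electronic energy at B3LYP-D3(BJ)/def2-SVP in the gas phase of 10.2 kcal/mol above the complex of the two partners, with 1.13 Å for H3-C6 (bond order 0.83), 1.02 Å for H1-N7 (0.80), 1.75 Å for H3-C3 (0.10), 1.61 Å for O1-H1 (0.10).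

At 77% of that stretch the path is not yet at its end: the energy there lies 19.8 kcal/mol above the minimum at the product end of the path. The calculation gives a reaction energy that comes to -9.6 kcal/mol between the minima at the two ends of the path, in electronic energy at B3LYP-D3(BJ)/def2-SVP in the gas phase.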